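I start with the drawing: `C/[CH:5]=[CH:3]/Cl.O=[N+]([O-])c1cccc([C:1](=[O:9])[O:2][OH:6])c1>>C[C@@H:5]1[C@@H:3](Cl)[O:6]1.O=[N+]([O-])c1cccc([C:1]([OH:9])=[O:2])c1`. C3 carries a chlorine. C5 carries a methyl group. C3 and C5 are joined by the double bond. On the other side, C1 is a carbonyl carbon on a benzene ring with a nitro group meta to it. O2 sits on C1, O6 sits on O2, and H6 sits on O6. C5-O6 and C3-O6 form, so O6 ends up bridging C5 and C3. O6-O2 and O6-H6 break. H6-O9 forms. C5-C3 drops to a single bond. O2-C1 rises to a double bond and C1-O9 drops to a single bond.

As drawn, from left to right, this step is an epoxidation of an alkene by a peracid (the Prilezhaev reaction).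

What would the forecaster make of these groups? The forecaster reasoned that the chlorine on C3 would leave the alkene poorer in electrons than a simple dialkyl alkene. It reasoned that the methyl group on C5 would make up for this only in part. The forecaster argued that the nitro group should lower the barrier relative to an unsubstituted aromatic peracid. The forecaster expected a barrier above that of an ordinary disubstituted alkene with the same peracid. The forecaster reasoned that two strong carbon-oxygen bonds would outweigh the loss of a weak oxygen-oxygen bond and a carbon-carbon pi bond. It expected a strongly exothermic step.

I need an energy now: what follows is electronic energy at ωB97M-V/def2-TZVP on geometries from B3LYP-D3(BJ)/def2-SVP in the gas phase, with each barrier counted from the separated molecules, wherever nothing else is named. The calculation gives a barrier that comes to 23.0 kcal/mol in electronic energy above the separated molecules at ωB97M-V/def2-TZVP//B3LYP-D3(BJ)/def2-SVP in the gas phase. The blind forecast of 19.0 kcal/mol for the barrier in electronic energy above the separated molecules at ωB97M-V/def2-TZVP//B3LYP-D3(BJ)/def2-SVP in the gas phase was 4.0 kcal/mol too low.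

I commit to that as my reference and walk through the kinds of energy. Zero-point energy comes next, with a barrier that comes to 22.8 kcal/mol in electronic energy with zero-point energy above the separated molecules at ωB97M-V/def2-TZVP//B3LYP-D3(BJ)/def2-SVP in the gas phase. Enthalpy brings a barrier that comes to 22.8 kcal/mol in enthalpy above the separated molecules at ωB97M-V/def2-TZVP//B3LYP-D3(BJ)/def2-SVP in the gas phase. Free energy brings a barrier that comes to 34.1 kcal/mol in free energy (harmonic, 1 atm) above the separated molecules at ωB97M-V/def2-TZVP//B3LYP-D3(BJ)/def2-SVP in the gas phase. With the low modes treated separately, the calculation has a barrier that comes to 35.7 kcal/mol in free energy (low modes after Grimme, 1 atm) above the separated molecules at ωB97M-V/def2-TZVP//B3LYP-D3(BJ)/def2-SVP in the gas phase.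

For dissolved species the standard state of a free energy is a concentration of a mole per litre, where a gas is counted at a pressure of an atmosphere. On that state the harmonic treatment has a barrier that comes to 32.2 kcal/mol in free energy (harmonic, 1 M) above the separated molecules at ωB97M-V/def2-TZVP//B3LYP-D3(BJ)/def2-SVP in the gas phase. The low-mode treatment there has a barrier that comes to 33.8 kcal/mol in free energy (low modes after Grimme, 1 M) above the separated molecules at ωB97M-V/def2-TZVP//B3LYP-D3(BJ)/def2-SVP in the gas phase.

Now the starting point of the count. The two partners can also start from their complex, and there I find a barrier that comes to 26.8 kcal/mol in electronic energy above the complex of the two partners at ωB97M-V/def2-TZVP//B3LYP-D3(BJ)/def2-SVP in the gas phase. The same zero carries a barrier that comes to 28.5 kcal/mol in free energy (harmonic, 1 M) above the complex of the two partners at ωB97M-V/def2-TZVP//B3LYP-D3(BJ)/def2-SVP in the gas phase. Counted from the complex of the two partners the barrier in electronic energy at B3LYP-D3(BJ)/def2-SVP in the gas phase is 5.8 kcal/mol higher than counted from the separated molecules. One caution: in a basis of this size each partner borrows the other's basis functions once the two are close, which lowers the complex and the transition state by a few kcal/mol against the separated molecules (basis-set superposition).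

Where does the step lead? The path ends with a -59.4 kcal/mol reaction energy in electronic energy between the minima at the two ends of the path at ωB97M-V/def2-TZVP//B3LYP-D3(BJ)/def2-SVP in the gas phase. The geometry method shows a -60.4 kcal/mol reaction energy in electronic energy between the minima at the two ends of the path at B3LYP-D3(BJ)/def2-SVP in the gas phase. The separate molecules give a -53.3 kcal/mol reaction energy in electronic energy between the separate, relaxed molecules of the two sides at ωB97M-V/def2-TZVP//B3LYP-D3(BJ)/def2-SVP in the gas phase. The blind forecast of -50.0 kcal/mol for the reaction energy in electronic energy between the separate, relaxed molecules of the two sides at ωB97M-V/def2-TZVP//B3LYP-D3(BJ)/def2-SVP in the gas phase was 3.3 kcal/mol too high.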